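`O=[N+]([O-])c1cccc(/[CH:1]=[CH:7]\[O:3][CH2:6][CH:4]=[CH2:5])c1`

A: C1-C5 has to form and O3-C6 has to break in this reaction: `O=[N+]([O-])c1cccc(/[CH:1]=[CH:7]\[O:3][CH2:6][CH:4]=[CH2:5])c1>>O=[N+]([O-])c1cccc([C@@H:1]([CH2:5][CH:4]=[CH2:6])[CH:7]=[O:3])c1`

B: What is joined to what on the left?

A: C1 carries the aryl ring with its nitro group and is double-bonded to C7. C7 is joined to O3, O3 to C6, C6 to C4, and C4 is double-bonded to C5.

B: So C1, C7, O3, C6, C4 and C5 make one chain. C1 and C5 are its two ends, and O3-C6 sits in its middle. What does the right side demand of the other bonds?

A: C7-O3 rises to a double bond, and C6-C4 rises to a double bond. C1-C7 drops to a single bond, and C4-C5 drops to a single bond. C7 ends as an aldehyde carbon, C6 ends as a terminal methylene, and C1 ends bonded to C5 and C7 by single bonds. The aryl ring and its nitro group stay as drawn.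

B: What name does the step carry?

A: As drawn, from left to right, this step is a Claisen-type [3,3]-sigmatropic rearrangement of an allyl vinyl or allyl aryl ether, sulfide or amine.

B: What do we count energies and bonds against?

A: The setting, unless another is named: electronic energy, B3LYP-D3(BJ)/def2-SVP, the gas phase, with a barrier measured from the minimum at the reactant end of the path. Throughout, by bond order is meant the Wiberg bond order in the IAO basis.

B: Where do C1-C5 and O3-C6 stand at the first point we take?

A: Once 4% of the stretch of the path in which the bonds change lies behind, the electronic energy at B3LYP-D3(BJ)/def2-SVP in the gas phase has come to 13.5 kcal/mol above the minimum at the reactant end of the path; C1-C5 measures 2.75 Å (bond order 0.04), O3-C6 measures 1.53 Å (0.83).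

B: How high does the path go?

A: The calculation gives a barrier of 25.6 kcal/mol in electronic energy above the minimum at the reactant end of the path at B3LYP-D3(BJ)/def2-SVP in the gas phase. Right beside it stands a barrier of 31.5 kcal/mol in electronic energy above the minimum at the reactant end of the path at ωB97M-V/def2-TZVP//B3LYP-D3(BJ)/def2-SVP in the gas phase. At the saddle point the reacting atoms form a ring of six atoms, in a chair.

B: Where does the transition state lie?

A: The transition state is reached at 39% of the stretch of the path in which the bonds change. Look again at C1-C5 and O3-C6: once 39% of the stretch of the path in which the bonds change lies behind, the electronic energy at B3LYP-D3(BJ)/def2-SVP in the gas phase has come to 25.6 kcal/mol above the minimum at the reactant end of the path; C1-C5 measures 2.46 Å (bond order 0.25), O3-C6 measures 2.01 Å (0.37). The point at 39% of that stretch is not the path's end: its energy stands 36.5 kcal/mol above the minimum at the product end of the path. The step has a reaction energy that comes to -10.9 kcal/mol in electronic energy between the minima at the two ends of the path at B3LYP-D3(BJ)/def2-SVP in the gas phase.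

B: Do C1-C5 and O3-C6 change together or one after the other?

A: Along the path C1-C5 lags behind O3-C6.

B: At what point does each reach the midpoint of its change?

A: O3-C6 reaches half of its change at 32% of the stretch of the path in which the bonds change, and C1-C5 reaches half of its change at 60% of that stretch.

B: Which of the two has come further at the transition state?

A: At the transition state, O3-C6 is further along than C1-C5.

B: And how far have the bond changes come on average there?

A: Judged by how far the bond changes have come at the transition state, 43% on average (under 40% early, over 60% late), the transition state is central; the per cent of the stretch says where it lies on the way, which is another measure. The path runs in one stage.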